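Start with the structure: `C(C(C)C)N1[C@@H]([C@@H:5]([C:1](=[O:6])[NH:3][c:7]2[cH:2]ncc(C#N)c2)c2ccccc2C1=O)c1cccs1`. At one end sits an isobutyl group on the ring nitrogen of a six-membered lactam. That ring is fused to a benzo ring and holds a thienyl group on the carbon beside its nitrogen. The next ring carbon, C5, carries the side chain: first the carbonyl carbon C1 with O6, then the amide nitrogen N3 with H3, then C7 of a cyanopyridine ring, whose C2 stands beside the pyridine nitrogen. The bond that moves is C1-N3. You asked what it costs to turn it. No bond forms or breaks: this is a rotation about the carbon-nitrogen bond of an N-aryl amide. Before the turn H3 stands on the side of O6, and after the turn C7 does. A neural network potential named OrbMol v2 produced the energies and geometries.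

The forecaster saw the drawing, the type of step and a note on the start, and no number. The forecaster took the start for the unusual form of the amide, with C7 tucked against the crowded carbon C5, and the end for the ordinary form, where the aryl ring could lie almost flat with the amide and the hydrogen on C2 could touch O6 weakly. The end was therefore judged clearly lower, by more than in a simple anilide, because the branched C5 punished the start. The barrier was traced to the loss of donation from the nitrogen lone pair into the carbonyl. That donation seemed already weakened, since N3 also shared its lone pair with the electron-poor cyanopyridine ring, and the forecaster reckoned that the resonance lost on twisting was smaller than in an alkyl amide and that the climb from the strained start would be shorter than the climb from the end form. At the saddle point, the forecaster pictured N3 going pyramidal with its lone pair turned away from the carbonyl, and C1-N3 stretching towards a single bond between a carbonyl carbon and an amine nitrogen.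

The scale is gas-phase electronic energy, from the starting minimum. The calculation found a barrier of 10.9 kcal/mol. A single initial conformer lies behind the barrier. The guess for the barrier, 11.5 kcal/mol, lay 0.6 kcal/mol too high. The step ends 5.7 kcal/mol below its start, which leaves a return barrier of 16.6 kcal/mol. The guess for the end minus the start, -4.5 kcal/mol, lay 1.2 kcal/mol too high. OrbMol v2 was trained to match ωB97M-V with def2-TZVPD.

Now look at the axis itself. At the saddle point C1-N3 reads 1.44 Å; it is 1.37 Å before the turn and 1.36 Å after the turn. On the axis at the transition state the forecaster gave 1.43 Å, which is 0.01 Å too short. The angle sum at N3 goes from 358° before the turn to about 340° in the transition state and to 360° after the turn. At the saddle point H3 and C7 straddle the carbonyl plane and lean away from O6. At the saddle point the torsion angle O6-C1-N3-H3 comes to 114°; it is about 0° before the turn and about 180° after the turn, and the torsion angle O6-C1-N3-C7 goes from about -160° before the turn to -113° in the transition structure and to about 5° after the turn. Then follow the aryl ring. N3-C7 turns as well on the way: the departure from flat about N3-C7 goes from about 70° before the turn to about 40° at the saddle point and to about 5° after the turn. C1-C5 goes from 1.54 Å before the turn to 1.54 Å at the saddle and to 1.53 Å after the turn. Just one of the two paths over the top was followed.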